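On seeing the structures, the forecaster thought of a ring expansion, in which a three-membered ring would open while a six-membered ring closes. The reactant `C[C-:7]=[N+:1]=[N:4][C:2]1(O)[N:9]=[CH:5]1` carries a chain that runs from the methyl-bearing C7, drawn with a negative formal charge, through the positively charged N1 and then N4 to C2. C2 is the ring carbon that bears the hydroxyl group, and it is bonded to both N9 and C5 of the small ring. The product `C[c:7]1[n:9][cH:5][c:2](O)[n:4][n:1]1` is a single six-membered ring with three nitrogen atoms. Two bonds tell the change as drawn. C7-N9 forms. C2-N9 breaks. The reacting atoms C7, N1, N4, C2 and N9 make up a ring of five atoms at the transition state.

The forecaster reasoned that C7 should be a good nucleophile, and it reasoned that the methyl group would add slightly to this. N9 was expected to accept the attack, since the forecaster thought that opening the small ring would release energy. The forecaster assumed that the lone pairs of the hydroxyl oxygen could support positive character developing on C2. The forecaster concluded that the product would be much more stable than the reactant, so that the barrier should be neither very small nor very high. For the geometry, the forecaster pictured a C2-N9 bond that would be stretched but still partly intact at the saddle point. The forecaster pictured a C7-N9 contact that should have closed in partway from a nonbonded separation. As to the position of the transition state, the forecaster judged that it would be central.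

The geometry comes first in the calculated path. In the reactant the calculation gives a C2-N9 distance of 1.51 Å at the reactant end of the path. The saddle point shows lengths of 1.97 Å for C7-N9 and 1.56 Å for C2-N9 at the transition state, and the ring closure ends with a C7-N9 distance of 1.35 Å at the product end of the path. For the electronic side of the same geometry, the charges are IAO charges and the bond orders are of Wiberg's kind, in the IAO basis, at B3LYP-D3(BJ)/def2-SVP. The calculation gives a C7-N9 bond order of 0.39 at the transition state and a C2-N9 bond order of 0.80. Counted as progress, C7-N9 stands at 28% of its change in bond order, while C2-N9 stands at 7% of its change in bond order. As for the sequence, along the path C2-N9 lags behind C7-N9, and the path has a single stage. The charges at the two reacting ends can be followed as well: the calculation finds 0.00 e on C7 at the reactant end of the path and -0.29 e on N9. At the saddle point it finds 0.07 e on C7 at the transition state and -0.26 e on N9.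

The question of height remains, and for it a convention is needed: what follows is electronic energy at M06-2X/def2-TZVP on geometries from B3LYP-D3(BJ)/def2-SVP in the gas phase wherever nothing else is named, with each barrier counted from the minimum at the reactant end of the path. According to the calculation, the same saddle point gives a barrier in electronic energy above the minimum at the reactant end of the path in the gas phase of 14.2 kcal/mol at B3LYP-D3(BJ)/def2-SVP, 13.0 kcal/mol at ωB97M-V/def2-TZVP and 16.6 kcal/mol at M06-2X/def2-TZVP. The path then leads to the six-membered ring with a reaction energy of -86.3 kcal/mol in electronic energy between the minima at the two ends of the path at M06-2X/def2-TZVP//B3LYP-D3(BJ)/def2-SVP in the gas phase.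

The verdicts can now be taken item by item. On the height: the blind forecast of 15.0 kcal/mol for the barrier in electronic energy above the minimum at the reactant end of the path at M06-2X/def2-TZVP//B3LYP-D3(BJ)/def2-SVP in the gas phase came out 1.6 kcal/mol too low, which counts as a hit. On the new bond: the blind forecast of 2.15 Å for C7-N9 at the transition state came out 0.18 Å too long. On the bond of the small ring: the forecast of 1.85 Å for C2-N9 came out 0.29 Å too long. On the place of the saddle point along the path: the blind forecast that the transition state would be central does not hold: this is an early transition state.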